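Student: When `[N-]=[N+]=Nc1ccc(F)cc1` meets `C/C=C\OC(F)(F)F`, which way round does the ring close?

Tutor: Put it as one pointed question: which carbon of the alkene ends up bonded to the nitrogen that carries the aryl ring? Begin with the drawings, because everything we ask later starts there. In `Fc1ccc([N:2]=[N+:6]=[N-:1])cc1` the three nitrogens form a chain: N2 carries the fluorinated aryl ring, N6 stands in the middle, and N1 is the terminal atom. In `C/[CH:9]=[CH:7]\OC(F)(F)F` the double bond joins C7, which bears the trifluoromethoxy group, to C9, which bears the methyl group. Each end of the nitrogen chain has to bond to one alkene carbon, and there are two ways of pairing them.

One pairing runs `Fc1ccc([N:2]=[N+:6]=[N-:1])cc1.C/[CH:9]=[CH:7]\OC(F)(F)F>>C[C@@H:9]1[N:2](c2ccc(F)cc2)[N:6]=[N:1][C@@H:7]1OC(F)(F)F`. Here N2-C9 forms and N1-C7 forms. The trifluoromethoxy-bearing carbon then stands at the terminal nitrogen. The rival pairing runs `Fc1ccc([N:2]=[N+:6]=[N-:1])cc1.C/[CH:9]=[CH:7]\OC(F)(F)F>>C[C@@H:9]1[N:1]=[N:6][N:2](c2ccc(F)cc2)[C@@H:7]1OC(F)(F)F`. Here N2-C7 forms and N1-C9 forms. The trifluoromethoxy-bearing carbon then stands at the substituted nitrogen. Each product is a five-membered ring of three nitrogens and two carbons. In both products C7-C9 drops to a single bond, and so does N2-N6. At each transition state the reacting atoms form a ring of five atoms.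

Two questions are open now. How far have the new bonds come at each transition state? And how high is each barrier?

For the first question we need a yardstick: by bond order is meant the Wiberg bond order in the IAO basis, at B3LYP-D3(BJ)/def2-SVP. Take the path with the trifluoromethoxy-bearing carbon at the terminal nitrogen, and look at its two new bonds one at a time: N2-C9 stands at 33% of its change in bond order at the transition state of the trifluoromethoxy-bearing carbon at terminal nitrogen path, and N1-C7 stands at 38% of its change in bond order. Now take the rival path, with the trifluoromethoxy-bearing carbon at the substituted nitrogen, and give its two new bonds the same look: N2-C7 stands at 29% of its change in bond order at the transition state of the trifluoromethoxy-bearing carbon at substituted nitrogen path, and N1-C9 stands at 40% of its change in bond order.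

Energies come in at this point: the level is ωB97M-V/def2-TZVP//B3LYP-D3(BJ)/def2-SVP in the gas phase, the energies are given in electronic energy and a barrier is counted from the separated molecules, unless something else is named. Both paths start from the same two molecules and share one zero. In the calculation, from the trifluoromethoxy-bearing carbon at substituted nitrogen path to the trifluoromethoxy-bearing carbon at terminal nitrogen path the barrier in electronic energy above the separated molecules at ωB97M-V/def2-TZVP//B3LYP-D3(BJ)/def2-SVP in the gas phase goes up by 1.2 kcal/mol, from 20.8 kcal/mol to 22.0 kcal/mol. Back to your question: the trifluoromethoxy-bearing carbon at substituted nitrogen path is favoured over the trifluoromethoxy-bearing carbon at terminal nitrogen path, of the paths computed.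

What sets the two transition states apart? Begin with how far the bond making has come overall: the mean share of their change in bond order that the two forming bonds have made at the transition state of the trifluoromethoxy-bearing carbon at substituted nitrogen path, 35%, and that at the transition state of the trifluoromethoxy-bearing carbon at terminal nitrogen path, 35%, are about the same. Next, how evenly do the two new bonds share that progress? The synchronicity at the transition state of the trifluoromethoxy-bearing carbon at terminal nitrogen path, 0.92, is larger than that at the transition state of the trifluoromethoxy-bearing carbon at substituted nitrogen path, 0.85. And where on its path does each transition state stand? The transition state is early in both paths.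

Then come the products themselves, two rings with the same atoms joined in a different order. What reaction energy does each ring come to? The reaction energy in electronic energy between the separate, relaxed molecules of the two sides at ωB97M-V/def2-TZVP//B3LYP-D3(BJ)/def2-SVP in the gas phase on the trifluoromethoxy-bearing carbon at terminal nitrogen path, -29.3 kcal/mol, is higher than that on the trifluoromethoxy-bearing carbon at substituted nitrogen path, -33.1 kcal/mol. Last, you can read the two barriers once more at the level of the geometries, and set them beside the gap you have already seen: the barrier in electronic energy above the separated molecules at B3LYP-D3(BJ)/def2-SVP in the gas phase on the trifluoromethoxy-bearing carbon at terminal nitrogen path, 15.7 kcal/mol, is higher than that on the trifluoromethoxy-bearing carbon at substituted nitrogen path, 14.4 kcal/mol.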